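Notes to self on what a quoted barrier stands for, worked on one cycloaddition: `[CH:3]#[N+:7][NH-:1].CNC(=O)[CH:9]=[CH2:2]>>CNC(=O)[C@H:9]1[CH:3]=[N:7][NH:1][CH2:2]1`.

Start with the drawing. The three-atom partner `[CH:3]#[N+:7][NH-:1]` has a terminal carbon C3 bearing one hydrogen, a central N7 with a formal positive charge, and a terminal N1 with one hydrogen and a formal negative charge. The alkene partner `CNC(=O)[CH:9]=[CH2:2]` has an unsubstituted methylene end, C2, and an inner carbon C9 that carries the N-methyl amide group. In the product `CNC(=O)[C@H:9]1[CH:3]=[N:7][NH:1][CH2:2]1` C3 is joined to C9 and N1 is joined to C2, so a ring closes. C3-C9 forms and N1-C2 forms, in the same step. C9-C2 drops to a single bond, and C3-N7 drops from a triple to a double bond. The reacting atoms form a ring of five atoms at the saddle point, where the amide carbonyl group is s-cis to the reacting C9-C2 double bond.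

Open questions: how high is this saddle point, and how does the answer depend on the kind of energy quoted? What does each level of theory make of the same geometries?

Convention for these notes: what follows is electronic energy at ωB97M-V/def2-TZVP on geometries from B3LYP-D3(BJ)/def2-SVP in the gas phase wherever nothing else is named, with each barrier counted from the separated molecules. On that footing the climb comes out as a barrier of 4.6 kcal/mol in electronic energy above the separated molecules at ωB97M-V/def2-TZVP//B3LYP-D3(BJ)/def2-SVP in the gas phase.

Now the kinds of energy, one after another. Zero-point energy is the vibrational energy a molecule keeps even in its lowest vibrational state. With it included, I get a barrier of 6.1 kcal/mol in electronic energy with zero-point energy above the separated molecules at ωB97M-V/def2-TZVP//B3LYP-D3(BJ)/def2-SVP in the gas phase. As a shift, going from electronic energy to electronic energy with zero-point energy at B3LYP-D3(BJ)/def2-SVP in the gas phase raises the barrier, counted from the separated molecules, by 1.6 kcal/mol. Next comes a barrier of 5.4 kcal/mol in enthalpy above the separated molecules at ωB97M-V/def2-TZVP//B3LYP-D3(BJ)/def2-SVP in the gas phase. Then the free energy, where the calculation finds a barrier of 17.7 kcal/mol in free energy (harmonic, 1 atm) above the separated molecules at ωB97M-V/def2-TZVP//B3LYP-D3(BJ)/def2-SVP in the gas phase. Written as a shift, going from electronic energy to free energy (harmonic, 1 atm) at B3LYP-D3(BJ)/def2-SVP in the gas phase raises the barrier, counted from the separated molecules, by 13.1 kcal/mol. Treating the low modes after Grimme leads to a barrier of 18.1 kcal/mol in free energy (low modes after Grimme, 1 atm) above the separated molecules at ωB97M-V/def2-TZVP//B3LYP-D3(BJ)/def2-SVP in the gas phase. Keeping the harmonic treatment and changing the standard state leads to a barrier of 15.8 kcal/mol in free energy (harmonic, 1 M) above the separated molecules at ωB97M-V/def2-TZVP//B3LYP-D3(BJ)/def2-SVP in the gas phase.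

Now the levels, always on the same geometries: the barrier in electronic energy above the separated molecules in the gas phase, always with the saddle point and the minima on both sides as optimised at B3LYP-D3(BJ)/def2-SVP, comes to 1.6 kcal/mol at B3LYP-D3(BJ)/def2-SVP, 6.4 kcal/mol at B3LYP/6-31G(d), 3.5 kcal/mol at M06-2X/6-311+G(d,p), 4.7 kcal/mol at ωB97X-D/6-311+G(d,p) and 4.6 kcal/mol at ωB97M-V/def2-TZVP. As shifts against the geometry's own level: set against B3LYP-D3(BJ)/def2-SVP, B3LYP/6-31G(d)//B3LYP-D3(BJ)/def2-SVP raises the barrier, counted from the separated molecules, by 4.9 kcal/mol, both in electronic energy in the gas phase. Likewise, set against B3LYP-D3(BJ)/def2-SVP, M06-2X/6-311+G(d,p)//B3LYP-D3(BJ)/def2-SVP raises the barrier, counted from the separated molecules, by 2.0 kcal/mol, both in electronic energy in the gas phase. And set against B3LYP-D3(BJ)/def2-SVP, ωB97X-D/6-311+G(d,p)//B3LYP-D3(BJ)/def2-SVP raises the barrier, counted from the separated molecules, by 3.2 kcal/mol, both in electronic energy in the gas phase.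

Back to the home level for the entry with both free-energy choices switched over, which is a barrier of 16.2 kcal/mol in free energy (low modes after Grimme, 1 M) above the separated molecules at ωB97M-V/def2-TZVP//B3LYP-D3(BJ)/def2-SVP in the gas phase.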